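`O=[C:6]1[CH:3]=[C:5](c2ccncc2)[C@@H:2]1F>>O=[C:6]=[CH:3]/[C:5](c1ccncc1)=[CH:2]\F`

`C[Si](C)(C)[C:5]1=[CH:3][C:6](=O)[C@@H:2]1F>>C[Si](C)(C)/[C:5]([CH:3]=[C:6]=O)=[CH:2]/F`

Each of the two reactions drawn here, read from left to right, is an electrocyclic ring opening of a cyclobutenone to a vinylketene.

Both reactions start from the same core: a four-membered carbon ring that holds a ketone, one ring double bond and a ring carbon bearing one fluorine and one hydrogen. Among the labelled atoms, C6 is the carbonyl carbon, C3 and C5 are the two carbons of the ring double bond, and C2 carries the fluorine. C2 is joined to C5 and to C6, and C6 is joined to C3. In the 4-pyridyl member and the trimethylsilyl member alike, C6-C2 breaks and the ring opens; no new bond forms between separate atoms. C6-C3 rises to a double bond, C5-C2 rises to a double bond, and C3-C5 drops to a single bond. The members differ in the group on C5: the 4-pyridyl member has a 4-pyridyl group, joined through the ring carbon opposite the nitrogen, and the trimethylsilyl member has a trimethylsilyl group, joined through silicon. This group stands directly on a ring atom that holds two of the changing bonds, and that atom is next to C2, one end of the breaking bond. Each product is an open chain running from the oxygen on C6 through C3 and C5 to C2, which carries the fluorine, with the group on C5.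

The geometries come from B3LYP-D3(BJ)/def2-SVP for both levels; the zero of both barriers is the reactant at its lowest located minimum; two barriers that lie 1.0 kcal/mol or less apart count as too close to call; electronic energy and the gas phase apply to every barrier here.

At M06-2X/def2-TZVP the calculation gives 35.9 kcal/mol for the 4-pyridyl member and 38.0 kcal/mol for the trimethylsilyl member: the two lie 2.1 kcal/mol apart, and the 4-pyridyl member has the lower barrier.

The 4-pyridyl member comes to a barrier of 36.9 kcal/mol at ωB97M-V/def2-TZVP, the trimethylsilyl member to one of 38.9 kcal/mol; between the two lies a gap of 2.0 kcal/mol, the 4-pyridyl member being the lower.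

Between M06-2X/def2-TZVP and ωB97M-V/def2-TZVP the two barriers move by +1.0 kcal/mol (the 4-pyridyl member) and +0.9 kcal/mol (the trimethylsilyl member); the trimethylsilyl member's barrier less the 4-pyridyl member's makes a gap of +2.1 kcal/mol before the change and of +2.0 kcal/mol after, a move of 0.1 kcal/mol.

With 350 pairs of 307 reactions of this class counted, barriers move by 0.8 kcal/mol in the median, gaps by 0.2 kcal/mol, each taken without its sign; in eight of ten pairs the gap moves by 0.4 kcal/mol at most; the order that is called at M06-2X/def2-TZVP, in 223 pairs, stands at ωB97M-V/def2-TZVP in 205, is turned round in none and is too close to call in 18; this pair is among those counted.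

For a further pair of this class, what the gap is at M06-2X/def2-TZVP serves as the estimate at ωB97M-V/def2-TZVP, and eight of ten stay within 0.4 kcal/mol of that; the barriers themselves move at least twice as far: 0.8 kcal/mol in the median against 0.2 kcal/mol; what is counted is what the change of level does to a pair's gap, not the error of either level.

For this pair the gap's move is 0.1 kcal/mol: within the 0.4 kcal/mol that covers eight cases of ten; the 4-pyridyl member has the lower barrier at M06-2X/def2-TZVP and at ωB97M-V/def2-TZVP alike: the order holds.

How often such an estimate holds was counted on some computed cases of the class; for further cases it may hold less often.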